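`F[c:11]1cc[c:9]([O:10][CH2:6][CH:7]=[CH2:5])[cH:3][cH:4]1>>F[C:11]1=[CH:4][C@@H:3]([CH2:5][CH:7]=[CH2:6])[C:9](=[O:10])C=C1`

`N#C[c:11]1cc[c:9]([O:10][CH2:6][CH:7]=[CH2:5])[cH:3][cH:4]1>>N#C[C:11]1=[CH:4][C@@H:3]([CH2:5][CH:7]=[CH2:6])[C:9](=[O:10])C=C1`

The pair shown is made of two reactions of a single class: from left to right as drawn, a Claisen-type [3,3]-sigmatropic rearrangement of an allyl vinyl or allyl aryl ether, sulfide or amine each time.

One group separates the two reactions: the fluoro member carries a fluorine atom on C11 where the cyano member carries a cyano group. On the left-hand side of each stands an allyl aryl ether: a benzene ring whose C9 bears O10, with O10 joined to the allyl chain C6-C7-C5 and a double bond between C7 and C5. On the right-hand side stands a six-membered ring ketone, with C9 as its carbonyl carbon and C3 as a ring carbon bearing hydrogen and the allyl chain, attached through C5. In both members the right-hand side has the C3-C5 bond, which the left-hand side lacks, and O10-C6 is gone. C9-O10 rises to a double bond, as do C6-C7 and C4-C11. C3-C9, C7-C5 and C3-C4 drop to single bonds. The changed group stands on C11 on both sides. C11 is a benzene ring carbon on the left-hand side and an end of the C4-C11 double bond on the right-hand side. It lies next to C4, two bonds from C3 and three from C9.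

Which member has the lower, that is the more negative, reaction energy is said only for differences above 1.0 kcal/mol; both reaction energies are defined alike: the difference between the reactant and the product, each at its lowest located minimum, with the left-hand side subtracted; the reaction energies compared are electronic ones, for the gas phase; at neither level is a structure relaxed again: reactants and products stand as optimised at B3LYP-D3(BJ)/def2-SVP.

At B3LYP/def2-SVP the fluoro member shows a reaction energy of 11.3 kcal/mol, the cyano member one of 13.8 kcal/mol; the two differ by 2.5 kcal/mol, with the fluoro member the lower.

At B3LYP-D3(BJ)/def2-SVP the reaction energy of the fluoro member is 10.9 kcal/mol and that of the cyano member 13.0 kcal/mol: a difference of 2.1 kcal/mol, and the fluoro member lies lower.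

The difference, the cyano member's reaction energy less the fluoro member's, is itself a reaction energy: that of a formal exchange, the cyano member's reaction run forwards and the fluoro member's run backwards.

Putting B3LYP-D3(BJ)/def2-SVP in place of B3LYP/def2-SVP shifts the fluoro member's reaction energy by -0.4 kcal/mol and the cyano member's by -0.8 kcal/mol; the difference between the two changes by 0.4 kcal/mol, from +2.5 kcal/mol to +2.1 kcal/mol.

For 1,479 pairs from 1,517 reactions of the class, by size, reaction energies shift by 1.5 kcal/mol in the median and differences change by 0.7 kcal/mol; eight in ten differences change by no more than 1.5 kcal/mol; of 1,088 pairs with a lower member at B3LYP/def2-SVP, that member is still the lower at B3LYP-D3(BJ)/def2-SVP in 931, the other one in 5, and the call is too close in 152; this pair is part of that count.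

Looking ahead to the next pair of this class, take the difference as it stands at B3LYP/def2-SVP and use that value at B3LYP-D3(BJ)/def2-SVP: eight pairs out of ten stay within 1.5 kcal/mol; of the 1,088 ranked pairs the ranking survives in 931; for a single reaction energy the median shift is 1.5 kcal/mol, two times the difference's 0.7 kcal/mol or more; the accuracy of either level is not what these counts test.

Held against that rule, this pair's difference changes by 0.4 kcal/mol, within the rule's 1.5 kcal/mol; and the fluoro member keeps the lower reaction energy from B3LYP/def2-SVP to B3LYP-D3(BJ)/def2-SVP.

How often such an estimate holds was counted on some computed cases of the class; for further cases it may hold less often.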